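Read as drawn, the reaction `C[C:7](=O)[NH:3]/[C:2](O)=[CH:5]\O>>[H]/[N:3]=[C:2](\O)[CH:5](O)[C:7](C)=O` starts from an acetyl group on nitrogen, and that nitrogen stands next to a carbon-carbon double bond with a hydroxyl group on each of its carbons. A class means here the same pattern of bonds that form, break or change their order, between the same elements; its members are steps of two public data sets, computed anew. The reactant, `C[C:7](=O)[NH:3]/[C:2](O)=[CH:5]\O`, is an amide. Its carbonyl carbon C7 bears the methyl group and the carbonyl oxygen, and its third bond goes to N3. N3 bears one hydrogen and links C7 to C2. Besides N3, C2 holds a hydroxyl group, and it is doubly bonded to C5. C5 holds a hydroxyl group of its own and one hydrogen. The four reacting atoms thus make up a chain in the order C7, N3, C2, C5, with a carbonyl carbon at one end and a carbon of the double bond at the other. The step joins these two ends: C7-C5 forms and N3-C7 breaks. In the same step, N3-C2 rises to a double bond and C2-C5 drops to a single bond. At the saddle point the reacting atoms C7, N3, C2 and C5 form a ring of four atoms. The acetyl group has changed its seat from nitrogen to carbon in the product, `[H]/[N:3]=[C:2](\O)[CH:5](O)[C:7](C)=O`. What is new there is the carbon-carbon bond to the acetyl group, which gives C5 four single bonds, to C2, C7, its hydroxyl oxygen and its hydrogen, and the imine unit, in which N3 bears its hydrogen and a double bond to C2, the carbon that holds the remaining hydroxyl group. Counted from the minimum at the reactant end of the path: electronic energies, gas phase, geometries from B3LYP-D3(BJ)/def2-SVP throughout. +0.2 kcal/mol: by so much this step's barrier moves from B3LYP/def2-SVP, 43.3 kcal/mol, to B3LYP-D3(BJ)/def2-SVP, 43.5 kcal/mol. The class's own record, 196 steps computed alike: a median move of -0.1 kcal/mol, eight of ten from -1.3 kcal/mol to +0.7 kcal/mol: this step lies inside that span. The class's median move, -0.1 kcal/mol, is small: what counts on a next step of this class computed alike is the allowance: the barrier at B3LYP/def2-SVP with the median added came within 1.2 kcal/mol of the barrier at B3LYP-D3(BJ)/def2-SVP in eight of ten or more of these steps. For this step the sum is 43.2 kcal/mol and the barrier at B3LYP-D3(BJ)/def2-SVP 43.5 kcal/mol: 0.3 kcal/mol apart, within the allowance; taken as it is, the barrier at B3LYP/def2-SVP misses that at B3LYP-D3(BJ)/def2-SVP by 0.2 kcal/mol; this step is itself among the 196 steps counted.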